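For the step `CC(=O)[C:6]1=[C:7](C)[N:10](c2ccccc2)[C:4](=[O:9])[C:5]1=[O:3]>>CC(=O)[C:6](/[C:7](C)=[N:10]/c1ccccc1)=[C:5]=[O:3].[C-:4]#[O+:9]`, which bonds change between which atoms, and what barrier does the calculation give for it? The step drawn here, read from left to right, is a loss of carbon monoxide from a pyrrole-2,3-dione to an imidoylketene.

Two bonds have to break, N10-C4 and C4-C5, and both end at C4. No bond forms between atoms that are apart in the reactant: the remaining changes lie in bonds already present there.

The reactant `CC(=O)[C:6]1=[C:7](C)[N:10](c2ccccc2)[C:4](=[O:9])[C:5]1=[O:3]` is built on a five-membered ring of one nitrogen and four carbons. In this ring, N10 is bonded to C4 and C7. C4 is a carbonyl carbon bearing O9, and its neighbour C5 is a carbonyl carbon bearing O3. C6 and C7 share the double bond of the ring. The substituents are a phenyl group on N10, an acetyl group on C6 and a methyl group on C7.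

With N10-C4 and C4-C5 broken, the ring is open and C4 has left it along with O9. That pair is the carbon monoxide `[C-:4]#[O+:9]`, in which C4-O9 is drawn as a triple bond, with a formal negative charge on C4 and a formal positive charge on O9.

The other product is the open-chain `CC(=O)[C:6](=[C:5]=[O:3])/[C:7](C)=[N:10]/c1ccccc1`. In it, C5-C6 rises to a double bond, C6-C7 drops to a single bond and N10-C7 rises to a double bond. C5 now bears just two atoms, C6 and O3, and C5-O3 is drawn as a double bond on both sides of the arrow. The ketene unit thus runs from C6 through C5 to O3, and the phenyl, acetyl and methyl groups each stay on their atoms.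

Counted from the reactant at its lowest located minimum: electronic energies, gas phase, geometries from B3LYP-D3(BJ)/def2-SVP throughout. This step's barrier is 41.5 kcal/mol at M06-2X/def2-TZVP and 42.1 kcal/mol at ωB97M-V/def2-TZVP: it moves by +0.6 kcal/mol. Among the 176 steps of its class computed alike the median move is +0.1 kcal/mol; between -0.3 kcal/mol and +0.5 kcal/mol lie eight of ten: this step lies over the upper end of that span. A small median move, +0.1 kcal/mol: what counts on a next step of this class computed alike is the allowance, 0.4 kcal/mol around the barrier at M06-2X/def2-TZVP with the median added: it held in eight of ten or more of these steps. For this step the sum did not come within the allowance: 41.6 kcal/mol, 0.5 kcal/mol from its barrier at ωB97M-V/def2-TZVP; without the median added the miss is 0.6 kcal/mol; this step is itself among the 176 steps counted.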